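Notes to self on the cyano shift in `CN(C)C[C@H](N)C#N`. The forecaster pictured one group transfer on seeing the structures. As drawn, the labelled reaction is `C[N:7](C)[CH2:4][C@H:6](N)[C:2]#N>>N[CH:6]=[CH2:4].C[N:7](C)[C:2]#N`. N7-C2 forms, C6-C2 breaks, C4-N7 breaks, and C6-C4 rises to a double bond. The products are `[CH2:4]=[CH:6]N` and `C[N:7](C)[C:2]#N`. The reacting atoms N7, C4, C6 and C2 make up a ring of four atoms at the transition state.

How the forecast went, in short. The forecaster reasoned that a four-centre migration of a cyano group would be geometrically and electronically demanding. It reasoned that the lone pair on the amine nitrogen would have to reach the nitrile carbon while the nitrogen's own link to the methylene carbon stretched, and that the nitrile carbon would have to bend away from linearity. The forecaster thought that the primary amino group would help only mildly, and that the dimethylamino nitrogen would get no special relief from the shift. From that it expected a barrier above those of ordinary pericyclic reactions.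

On the geometry, the forecaster argued that both breaking bonds should be stretched but not yet severed, since the new bond to nitrogen would already have to be partly there to compensate. The bond from the methylene carbon to nitrogen was expected to be the less stretched of the two. The bond from the stereogenic carbon to the cyano carbon was expected to be the more stretched one. The forecaster assumed that all three bond changes would be roughly midway, and it concluded that the transition state would be central.

Now the calculation, item by item. Convention to keep in mind: what follows is electronic energy at B3LYP-D3(BJ)/def2-SVP in the gas phase wherever nothing else is named, with each barrier counted from the minimum at the reactant end of the path. For the climb out of the reactant minimum, the calculation finds a barrier of 70.8 kcal/mol in electronic energy above the minimum at the reactant end of the path at B3LYP-D3(BJ)/def2-SVP in the gas phase. On that height, the blind forecast of 55.0 kcal/mol for the barrier in electronic energy above the minimum at the reactant end of the path at B3LYP-D3(BJ)/def2-SVP in the gas phase lies 15.8 kcal/mol under the calculated value. The two ends of the path are separated by an 8.5 kcal/mol reaction energy in electronic energy between the minima at the two ends of the path at B3LYP-D3(BJ)/def2-SVP in the gas phase.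

Next the bond to the cyano carbon. The optimised structures have C6-C2 at 1.48 Å at the reactant end of the path and then C6-C2 at 1.70 Å at the transition state. The forecast of 2.15 Å for C6-C2 is 0.45 Å longer than the calculated value.

Then the bond between the methylene carbon and the amine nitrogen. It starts with C4-N7 at 1.44 Å at the reactant end of the path, and the saddle point shows C4-N7 at 2.15 Å at the transition state. For this distance, the forecast of 2.05 Å for C4-N7 is 0.10 Å shorter than the calculated value and counts as a hit. But the guess that C6-C2 would be the more stretched of the two breaking bonds does not hold: C4-N7 is stretched further.

The new bond is worth noting for later: the computed geometry has N7-C2 at 1.48 Å, against N7-C2 at 1.33 Å at the product end of the path.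

Last question: how far has each bond come at the saddle point? A definition before the percentages: charges are IAO charges and bond orders are Wiberg bond orders in the IAO basis. Bond by bond, N7-C2 stands at 72% of its change in bond order at the transition state, C6-C2 stands at 36% of its change in bond order, and C4-N7 stands at 62% of its change in bond order. The bond between the two carbons that end up in `[CH2:4]=[CH:6]N` appears as C6-C4 with a bond order of 1.21. Regarding the two breaking bonds, the bond order of C4-N7 at the transition state, 0.39, is smaller than that of C6-C2, 0.65. As for the sequence, along the path C6-C2 lags behind N7-C2, and the path has a single stage. Averaging, on average the three forming and breaking bonds stand at 57% of their change in bond order at the transition state. Where the saddle point lies on the path: the blind forecast that the transition state would be central holds: the transition state is central.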